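`c1(C)cccc([c:2]1-[c:4]1ccc([cH:7][c:6]1-[c:8]1[c:3]2[cH:9]c(C(=O)NCC)[nH]c2c(n(C)[cH:5]1)=O)S(CC)(=O)=O)C`

This molecule is built on a pyrrole fused to a pyridone, with an ethyl amide on the pyrrole and a methyl on the pyridone nitrogen. A single bond joins C8 of the pyridone to C6 of a benzene ring, which carries an ethylsulfonyl group and, at C4, a dimethylphenyl ring. `c1(C)cccc([c:2]1-[c:4]1ccc([cH:7][c:6]1-[c:8]1[c:3]2[cH:9]c(C(=O)NCC)[nH]c2c(n(C)[cH:5]1)=O)S(CC)(=O)=O)C` The moving part is the C8-C6 bond, the link between the pyridone and the benzene. The motion is a biaryl-type turn through the plane. Around C8-C6, C5 bears a hydrogen, C3 belongs to a fused ring, C7 bears a hydrogen and C4 bears an aryl ring. Behind energies and coordinates stands OrbMol v2, a neural network potential.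

The forecaster pictured the starting form as strongly twisted, with the dimethylphenyl ring standing upright on its benzene and the pyridone leaning across its face for some dispersion attraction. In the flat form, the thinking went, H5 had to press against C2 and slide between the methyl groups above and below the plane. On the other side H7 met H9, a mild contact in the forecaster's view, as the pyrrole ring held H9 away. That open side seemed to offer relief by splaying, with the C8-C6 bond bending and the aryl on C4 tilting away. The forecaster therefore treated the path as that of an ortho-aryl biaryl passing a hydrogen, not a truly hindered axis. Lost stacking and regained conjugation were taken to offset each other, and the barrier was judged easy to pass.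

Here is what the calculation gave, starting with the shape. The twist about C8-C6 reads 1° at the top of the barrier, against about 45° in the starting form and about 45° in the final form. For the twist at the start the forecast stood at 60°, about 15° too wide. At the top of the barrier the torsion angle C3-C8-C6-C4 comes to 178°. At the top of the barrier C3 faces C7 and C5 faces C4. Now look at the contacts on each flank. At the top of the barrier, where C3 meets C7, H9···H7 is down to 1.68 Å. Where C5 passes C4, H5···C2 closes to 2.14 Å at the top of the barrier. The potential imitates ωB97M-V in def2-TZVPD. Next, check the hinge itself. C8-C6 is 1.48 Å in the starting form, 1.49 Å at the top of the barrier and 1.48 Å in the final form. In the starting form the angle C5-C8-C6 is 123°, at the top of the barrier 121°, in the final form 123°. Last comes the energy, the figure you will want for your design notes. Barriers start from the starting minimum, in gas-phase electronic energy. The turn takes a climb of 7.2 kcal/mol to the saddle point. The barrier belongs to a single starting conformer. The guess of 10.0 kcal/mol for the barrier was 2.8 kcal/mol too high. The end lies at 0.9 kcal/mol against the start, which counts as level. Only this passage was computed, not the one that brings C3 past C4.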